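Two bonds have to be made in `Cc1ccc([C:3](=[O:10])[CH:6]=[C:1]=[O:9])cc1.[CH2:7]=[O:5]>>Cc1ccc([C:3]2=[CH:6][C:1](=[O:9])[O:5][CH2:7][O:10]2)cc1`: O10-C7 and C1-O5. No bond breaks outright. C7-O5 drops to a single bond, O10-C3 drops to a single bond, and C6-C1 drops to a single bond, while C3-C6 rises to a double bond. The aryl ring with its methyl group stays on C3 on both sides of the arrow. The drawn product holds a new ring of six atoms, two of them oxygen.

The step drawn here, read from left to right, is a [4+2] cycloaddition of an alpha-oxoketene with a carbonyl compound to a 1,3-dioxin-4-one.

A careful reader now asks what one number for this saddle point can mean. Which kind of energy is quoted? Counted from what zero? How far does the figure move once vibrations enter, once thermal terms enter, once the low modes are handled another way, once the standard state is changed?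

The convention comes first: the level is ωB97M-V/def2-TZVP//B3LYP-D3(BJ)/def2-SVP in the gas phase and the energies are given in electronic energy, unless something else is named; a barrier is counted from the separated molecules. The bare electronic energy of the saddle point gives a 3.0 kcal/mol barrier in electronic energy above the separated molecules at ωB97M-V/def2-TZVP//B3LYP-D3(BJ)/def2-SVP in the gas phase.

Is that the number to carry forward? It describes nuclei at rest. What has to be known next is the size of the zero-point term. With that term included, the saddle point stands at a 5.3 kcal/mol barrier in electronic energy with zero-point energy above the separated molecules at ωB97M-V/def2-TZVP//B3LYP-D3(BJ)/def2-SVP in the gas phase.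

Thermal terms are next. The thermal correction leaves a 4.3 kcal/mol barrier in enthalpy above the separated molecules at ωB97M-V/def2-TZVP//B3LYP-D3(BJ)/def2-SVP in the gas phase.

The zero is still the pair of separated molecules. What does the free energy make of the same climb? The answer is a 16.7 kcal/mol barrier in free energy (harmonic, 1 atm) above the separated molecules at ωB97M-V/def2-TZVP//B3LYP-D3(BJ)/def2-SVP in the gas phase. And what does the move to free energy amount to on its own? Here, going from electronic energy to free energy (harmonic, 1 atm) at B3LYP-D3(BJ)/def2-SVP in the gas phase raises the barrier, counted from the separated molecules, by 13.7 kcal/mol.

The harmonic treatment of the softest vibrations is itself a choice, and a sceptic asks what it is worth. The alternative treatment returns a 16.9 kcal/mol barrier in free energy (low modes after Grimme, 1 atm) above the separated molecules at ωB97M-V/def2-TZVP//B3LYP-D3(BJ)/def2-SVP in the gas phase.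

One setting remains open. The standard state of a free energy for dissolved species is the reference concentration at which each species is counted. On the molar scale, the harmonic route ends at a 14.8 kcal/mol barrier in free energy (harmonic, 1 M) above the separated molecules at ωB97M-V/def2-TZVP//B3LYP-D3(BJ)/def2-SVP in the gas phase. The low-mode route ends at a 15.0 kcal/mol barrier in free energy (low modes after Grimme, 1 M) above the separated molecules at ωB97M-V/def2-TZVP//B3LYP-D3(BJ)/def2-SVP in the gas phase.

Where does the step lead? The path closes with a -30.2 kcal/mol reaction energy in electronic energy between the minima at the two ends of the path at B3LYP-D3(BJ)/def2-SVP in the gas phase. The step ends with a -30.2 kcal/mol reaction energy in electronic energy between the minima at the two ends of the path at ωB97M-V/def2-TZVP//B3LYP-D3(BJ)/def2-SVP in the gas phase.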